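Question: for the ring opening `C1C[C@H:1]([OH:3])[CH2:8]O1>>C(C[CH:1]=[O:3])O[CH3:8]`, what would a reader of the structures alone forecast for the barrier and for the transition state, and what does the calculation give item by item?

The forecaster could see the two drawn structures, the list of bonds that change, the level of theory and the medium. No energy, no length and no bond order of the calculation was visible to it. The structures themselves say this much. The reactant `[OH:3][C@H:1]1CCO[CH2:8]1` is a five-membered ring with one ring oxygen and a hydroxyl group on C1. C8 is the ring carbon between C1 and the ring oxygen. In the product `[CH3:8]OCC[CH:1]=[O:3]` the ring is open. C1-C8 breaks, O3-H3 breaks and C8-H3 forms, so C8 ends as the methyl carbon of a methyl ether. C1 and O3 end as the aldehyde group. The four reacting atoms H3, O3, C1 and C8 form a ring of four atoms at the saddle point.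

The forecaster reasoned that a hydrogen transfer across so small a ring should be costly, because the hydrogen would have to travel through a sharply bent arrangement with poor overlap. It thought that the receiving carbon would build up negative character while the carbon-carbon bond was only partly broken. In the forecaster's view the neighbouring ether oxygen and the opening of the ring would each help somewhat, but the forecaster judged that neither would alter the case for a costly step. For the geometry, the forecaster argued that the carbon-carbon bond should have to stretch a long way before the hydrogen could reach its new carbon and before the new pi bond to oxygen could develop. The bond from oxygen to hydrogen was expected to be clearly stretched yet still partly intact. The forecaster concluded that such advanced bond breaking should place the transition state on the late side.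

Now the computed geometry. The breaking ring bond starts from a C1-C8 distance of 1.53 Å at the reactant end of the path, and the optimised saddle point has a C1-C8 distance of 2.02 Å at the transition state. On this distance, the forecast of 2.12 Å for C1-C8 came out 0.10 Å too long, which counts as a hit. The hydroxyl bond comes next: the calculation finds an O3-H3 distance of 0.97 Å at the reactant end of the path and an O3-H3 distance of 1.32 Å at the transition state. The forecast of 1.28 Å for O3-H3 came out 0.04 Å too short, which counts as a hit. The new bond to carbon shows a C8-H3 distance of 1.47 Å, against a C8-H3 distance of 1.11 Å at the product end of the path. The saddle point carries a single imaginary frequency of 2109i cm-1; in that motion C8-H3 makes up 56% of the stretching of the three forming and breaking bonds in the imaginary mode, and O3-H3 makes up 44% of the stretching of the three forming and breaking bonds in the imaginary mode.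

How far have the bonds come at this point? A convention is needed here: by bond order is meant the Wiberg bond order in the IAO basis, by charge the IAO charge, at B3LYP-D3(BJ)/def2-SVP. For the hydroxyl bond, O3-H3 has made 71% of its change in bond order at the transition state. For the ring bond, C1-C8 has made 57% of its change in bond order, and for the new bond, C8-H3 has made 25% of its change in bond order. Over all of them, the three forming and breaking bonds have made 51% of their change in bond order on average. As to where the saddle point lies along the path, the blind forecast that the transition state would be late does not hold: the transition state is central.

How high is the climb? For the energies, barriers are counted from the minimum at the reactant end of the path; unless something else is named they are given in electronic energy, in the gas phase, at ωB97M-V/def2-TZVP//B3LYP-D3(BJ)/def2-SVP. The step ends with a 10.9 kcal/mol reaction energy in electronic energy between the minima at the two ends of the path at ωB97M-V/def2-TZVP//B3LYP-D3(BJ)/def2-SVP in the gas phase. Two other levels come before the reference value: the geometry level yields an 84.2 kcal/mol barrier in electronic energy above the minimum at the reactant end of the path at B3LYP-D3(BJ)/def2-SVP in the gas phase. A second functional on the same geometries returns an 87.2 kcal/mol barrier in electronic energy above the minimum at the reactant end of the path at M06-2X/def2-TZVP//B3LYP-D3(BJ)/def2-SVP in the gas phase. The reference value is an 87.3 kcal/mol barrier in electronic energy above the minimum at the reactant end of the path at ωB97M-V/def2-TZVP//B3LYP-D3(BJ)/def2-SVP in the gas phase. Against this number, the blind forecast of 74.0 kcal/mol for the barrier in electronic energy above the minimum at the reactant end of the path at ωB97M-V/def2-TZVP//B3LYP-D3(BJ)/def2-SVP in the gas phase came out 13.3 kcal/mol too low.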